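`CCOC(=O)/[CH:6]=[CH:9]/[O:1][CH2:2][C:5]#[CH:7]>>CCOC(=O)[C@H:6]([CH:7]=[C:5]=[CH2:2])[CH:9]=[O:1]`

`c1cc(/[CH:6]=[CH:9]/[O:1][CH2:2][C:5]#[CH:7])ccn1>>c1cc([C@@H:6]([CH:7]=[C:5]=[CH2:2])[CH:9]=[O:1])ccn1`

The two reactions drawn here belong to one class: read from left to right, each is a propargyl Claisen-type [3,3]-sigmatropic rearrangement to an allene.

The single change between the two structures is the group on C6: an ethoxycarbonyl group in the ethoxycarbonyl member, and in the 4-pyridyl member a 4-pyridyl group, bonded to C6 through the ring carbon opposite the ring nitrogen. Everything else in the two reactants is drawn alike. In each, O1 links two carbon chains. On one side it carries C9, which is double-bonded to C6. On the other side it carries the methylene carbon C2, which is bonded to C5, and C5 is triple-bonded to the terminal carbon C7. In both members C6-C7 forms and O1-C2 breaks, and the reacting atoms form a ring of six atoms at the transition state. C9-O1 rises to a double bond, C6-C9 drops to a single bond, and C2-C5 rises to a double bond. C5-C7 is triple in the reactant and double in the product. The group that is changed sits on C6, an atom that gains a bond. In each product C6 bears one hydrogen, its group, the aldehyde carbon C9 and the allene chain of C7, C5 and C2, which ends in a methylene group.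

A barrier means, for both members, the height above the reactant at its lowest located minimum; all barriers here are electronic energies from one level, B3LYP-D3(BJ)/def2-SVP; the energies in both media rest on the geometries optimised in the gas phase; no lower barrier is named where the two lie within 1.0 kcal/mol.

In the gas phase the barrier is 30.2 kcal/mol for the ethoxycarbonyl member and 27.4 kcal/mol for the 4-pyridyl member, a gap of 2.8 kcal/mol with the 4-pyridyl member as the lower.

For the ethoxycarbonyl member the barrier in a conductor-like polarizable continuum model of toluene is 30.4 kcal/mol, for the 4-pyridyl member it is 28.0 kcal/mol; the gap is 2.4 kcal/mol, and the lower barrier is the 4-pyridyl member's.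

The barriers move by +0.2 kcal/mol for the ethoxycarbonyl member and by +0.6 kcal/mol for the 4-pyridyl member between the gas phase and the conductor-like model of toluene; the gap between the two, counted as the 4-pyridyl member's barrier less the ethoxycarbonyl member's, changes from -2.8 kcal/mol to -2.4 kcal/mol, by 0.4 kcal/mol.

Over 79 counted pairs, made of 54 reactions of this class, the same change of medium moves a barrier by 0.3 kcal/mol in the median and a pair's gap by 0.2 kcal/mol, sizes without sign; eight of ten gaps move by 0.3 kcal/mol or less; where the gap is called in the gas phase, in 64 pairs, the order holds in the conductor-like model of toluene in 64, turns in none and is too close to call in none; this pair is one of those counted.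

When a further pair of the class is taken up, the gap in the conductor-like model of toluene is usually found within 0.3 kcal/mol of the gap in the gas phase; against a gap's 0.2 kcal/mol, a barrier's own median move is 0.3 kcal/mol: more, but not twice as much; what is counted is how the change of medium carries through a pair, not the error of the continuum model.

This pair's own move of the gap, 0.4 kcal/mol, lies beyond the 0.3 kcal/mol of eight in ten; the 4-pyridyl member has the lower barrier in the gas phase and in the conductor-like model of toluene alike: the order holds.

How often such an estimate holds was counted on some computed cases of the class; for further cases it may hold less often.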